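Question: for the rearrangement of `C#C[C@@H](O)CC#N` to `C=C=NC1=C[C@H]1O`, how does the calculated barrier move when the same stationary points are evaluated at other levels of theory?

Answer. Start from the labelled reaction, `O[C@H:9]([C:2]#[CH:4])[CH2:1][C:7]#[N:6]>>O[C@@H:9]1[CH:4]=[C:2]1[N:6]=[C:7]=[CH2:1]`. In the reactant, C9 is the carbinol carbon. It carries the hydroxyl group, a hydrogen, the ethynyl group made of C2 and the terminal C4, and the methylene carbon C1. C1 in turn carries the cyano group, with C7 as its carbon and N6 as its nitrogen. The reacting atoms are thus the alkyne on one side of C9 and the cyanomethyl arm on the other, and the hydroxyl group stays on C9 throughout.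

In the product, C9, C4 and C2 make up a three-membered ring, and N6 is attached to C2. Two new bonds are needed: C9-C4 forms and N6-C2 forms. The link between the carbinol carbon and the methylene carbon is given up: C9-C1 breaks. The remaining changes are read off the drawings as well. C1-C7 rises to a double bond. The triple bond C7-N6 is drawn as a double bond in the product, and the triple bond C2-C4 likewise. The detached arm ends as a cumulated chain from N6 through C7 to the methylene end C1. At the saddle point the reacting atoms form a ring of six atoms.

The saddle point and the minima on both sides were optimised at B3LYP-D3(BJ)/def2-SVP, and the other levels are single points on those structures. How high is the barrier, and which way does it go at each other level? The convention comes before any energy: barriers are counted from the minimum at the reactant end of the path; unless something else is named they are given in electronic energy, in the gas phase, at B3LYP-D3(BJ)/def2-SVP.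

The shifts are taken one level after another. According to the calculation, in electronic energy in the gas phase, the change from B3LYP-D3(BJ)/def2-SVP to B3LYP/def2-SVP//B3LYP-D3(BJ)/def2-SVP raises the barrier, counted from the minimum at the reactant end of the path, by 1.1 kcal/mol. Next, the calculation finds that in electronic energy in the gas phase, the change from B3LYP-D3(BJ)/def2-SVP to M06-2X/def2-TZVP//B3LYP-D3(BJ)/def2-SVP raises the barrier, counted from the minimum at the reactant end of the path, by 9.9 kcal/mol. For the remaining level, the calculation finds that in electronic energy in the gas phase, the change from B3LYP-D3(BJ)/def2-SVP to ωB97M-V/def2-TZVP//B3LYP-D3(BJ)/def2-SVP raises the barrier, counted from the minimum at the reactant end of the path, by 10.2 kcal/mol.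

The barriers themselves come in the same order of levels: the calculation gives that, keeping the structures of the saddle point and of the minima on both sides as B3LYP-D3(BJ)/def2-SVP gave them, the barrier in electronic energy above the minimum at the reactant end of the path in the gas phase is 82.6 kcal/mol at B3LYP-D3(BJ)/def2-SVP, 83.7 kcal/mol at B3LYP/def2-SVP, 92.5 kcal/mol at M06-2X/def2-TZVP and 92.8 kcal/mol at ωB97M-V/def2-TZVP.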